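What has to be made and broken when `C[CH:2]1[N:9](N)[C:7](=O)[CH2:3]1>>C/[CH:2]=[N:9]\N.O=[C:7]=[CH2:3]` runs, and how high is the barrier to it?

C2-C3 and N9-C7 have to be broken. No pair of atoms that stands apart in the reactant ends up bonded. What has to be made is a second bond within two pairs that are already joined: C3-C7 rises to a double bond, and C2-N9 rises to a double bond. The class of this step gathers steps that start from one molecule, drawn from two public data sets and recomputed at one level, in each of which, as here, a carbon-carbon bond breaks, a carbon-nitrogen bond breaks, a carbon-carbon single bond becomes a double bond and a carbon-nitrogen single bond becomes a double bond. Membership goes by the changing bonds and by which of them share an atom, not by what else the molecule bears; the largest member has 9 non-hydrogen atoms.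

The reactant `C[CH:2]1[N:9](N)[C:7](=O)[CH2:3]1` is one molecule, a lactam with a four-membered ring of C2, C3, C7 and N9. C2 carries a methyl group and one hydrogen, and C3 is a methylene carbon with two hydrogens. C7 is the carbonyl carbon with its oxygen, and N9, the amide nitrogen, carries an amino group outside the ring. The two bonds that break are opposite sides of that ring, and the other two sides are the ones that become double bonds. At the saddle point the reacting atoms form a ring of four atoms. The products hold no ring, and two molecules stand in place of the one. One is the ketene `[CH2:3]=[C:7]=O`, where C7 bears the oxygen and C3 its two hydrogens. The other is the hydrazone `C/[CH:2]=[N:9]\N`, where C2 bears the methyl group and N9 the amino group.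

B3LYP-D3(BJ)/def2-SVP for energies, geometries and harmonic frequencies alike, an ideal gas at 298.15 K and 1 atm; in this class one molecule passes through the saddle point, and barriers count from the minimum at the reactant end of the path. Three terms lead from the electronic barrier to the free energy of activation: zero-point energy, thermal enthalpy, and minus the temperature times the entropy, each as a change. This step's barrier goes from 62.7 kcal/mol in electronic energy to 59.6 kcal/mol in free energy: by -3.1 kcal/mol. Taken alone the entropy term amounts to -0.1 kcal/mol; with one molecule, translation is kept and rotation nearly so, and what changes is vibration. Over 77 counted steps of the class: a median correction of -3.5 kcal/mol, -4.7 kcal/mol to -2.2 kcal/mol for four in five; this step's correction lies inside that range. With only the electronic barrier of a further step in hand: take off 3.5 kcal/mol, keep 1.3 kcal/mol as margin; at least four of five counted steps lay inside. On this step the rule predicts 59.2 kcal/mol, the calculation finds 59.6 kcal/mol, 0.4 kcal/mol away, inside the margin.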